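What did the forecaster have in front of it? The two drawn structures, the list of bonds that change, and the question. It had no energy, no length, no geometry of the saddle point. I start from the same place.

The reactant is `[H]/N=C\C(=O)/C=C(/N)O`. With labels the step reads `[H]/N=[CH:7]\[C:3](=[O:1])/[CH:8]=[C:4](/N)O>>[H]/N=[CH:7]\[C:4](N)(O)[CH:8]=[C:3]=[O:1]`. I trace the chain. C7 is the imine carbon. It is bonded to C3, the carbonyl carbon, which carries O1. C3 is bonded to C8. C8 is double-bonded to C4, and C4 bears the amino group and the hydroxy group. In the product C7 sits on C4. So C3-C7 breaks and C4-C7 forms. The drawn double bond moves as well: C4-C8 drops to a single bond, C3-C8 rises to a double bond. C3 and C4 are joined only through C8. I commit to that reading: the imine carbon migrates across three carbons.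

Now the forecast. The forecaster reasoned that a carbon group shifting this way cannot keep good overlap with both ends at once. It expected the four-membered arrangement of C7, C3, C8 and C4 to be costly. The forecaster thought that the imine could take up some electron density and ease the cost somewhat. From this it expected a high barrier. The forecaster argued that the product gives up a conjugated chain, and it expected the saddle point to look like the product for that reason. It therefore guessed that the bond to C4 would already be the shorter of the two and that the position on the path would be late.

On to the calculation. I take geometry before energy. The optimised saddle point has a single imaginary frequency of 602i cm-1, and the path has a single stage. I look at the arriving bond. The structure shows C4-C7 measuring 2.11 Å at the transition state. For this distance, the forecast of 2.02 Å for C4-C7 is 0.09 Å shorter than the calculated value and counts as a hit. Then the departing bond. I find C3-C7 measuring 1.94 Å. The forecast of 2.12 Å for C3-C7 is 0.18 Å longer than the calculated value. The guess that the bond to C4 would already be the shorter of the two does not hold: it is the longer.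

Next question: how high is the climb? A convention is needed for that: barriers are counted from the minimum at the reactant end of the path; unless something else is named they are given in electronic energy, in the gas phase, at ωB97M-V/def2-TZVP//B3LYP-D3(BJ)/def2-SVP. The computed path has a barrier in electronic energy above the minimum at the reactant end of the path at ωB97M-V/def2-TZVP//B3LYP-D3(BJ)/def2-SVP in the gas phase that comes to 63.2 kcal/mol. On the height, then, the blind forecast of 48.0 kcal/mol for the barrier in electronic energy above the minimum at the reactant end of the path at ωB97M-V/def2-TZVP//B3LYP-D3(BJ)/def2-SVP in the gas phase lies 15.2 kcal/mol under the calculated value.

One question is left: where on the path does the saddle point stand? Lengths alone are a poor ruler for that. I want bond orders. A word on terms: by bond order is meant the Wiberg bond order in the IAO basis, by charge the IAO charge, at B3LYP-D3(BJ)/def2-SVP. At the arriving end, C4-C7 stands at 36% of its change in bond order at the transition state. At the departing end, C3-C7 stands at 55% of its change in bond order. Over the pair, the two forming and breaking bonds have made 46% of their change in bond order on average. Concerning position, the blind forecast that the transition state would be late does not hold: the transition state is central.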